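The bonds to make and to break are read from the labelled atoms of `C/[CH:8]=[C:7](/O)[NH:2][C:4]#N>>[H]/[N:2]=[C:7](\O)[C@H:8](C)[C:4]#N`. A class here gathers steps in which the same bonds change; in this step a carbon-carbon bond forms, a carbon-nitrogen bond breaks, a carbon-nitrogen single bond becomes a double bond and a carbon-carbon double bond becomes a single bond; its fellow members are steps that start from one molecule, from two public data sets, recomputed here. The class takes in which changing bonds share an atom and leaves out all else in a structure; in size the members go up to 10 non-hydrogen atoms.

C8-C4 forms and N2-C4 breaks, and C4 is the atom these two bonds share. In the same step, N2-C7 rises to a double bond and C7-C8 drops to a single bond. The reactant is an open chain. C8 bears a methyl group and one hydrogen and is joined to C7 by a double bond. C7 bears a hydroxyl group and N2, and the drawing puts the hydroxyl group and the methyl group on opposite sides of that double bond. N2 bears one hydrogen and the cyano group, whose carbon is C4. At the saddle point C8, C7, N2 and C4 are the reacting atoms, and they form a ring of four atoms. The product is again an open chain, with the cyano group now on C8 and a new double bond between N2 and C7. C8 now bears C7, C4, the methyl group and one hydrogen, and the drawing gives it a defined configuration.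

In this class one molecule passes through the saddle point; level, geometries and harmonic frequencies: B3LYP-D3(BJ)/def2-SVP; an ideal gas, 298.15 K, 1 atm; barriers count from the minimum at the reactant end of the path. To reach a free energy of activation the electronic barrier is corrected for zero-point energy, for thermal enthalpy and, through minus the temperature times its change, for entropy. For this step the calculation gives 55.2 kcal/mol in electronic energy and 55.4 kcal/mol in free energy: its correction is +0.2 kcal/mol. The entropy term alone comes to +1.7 kcal/mol: a single molecule keeps its translation and nearly all its rotation on the way to the saddle point. -1.7 kcal/mol is the median correction over 194 of the class's steps, and -3.4 kcal/mol to -0.6 kcal/mol holds four in five of them; the step told here lies over that range. To estimate a further step of this class, take 1.7 kcal/mol off its electronic barrier and expect to be within 1.7 kcal/mol, as for at least four in five counted steps. 55.2 kcal/mol less 1.7 kcal/mol leaves 53.5 kcal/mol; computed: 55.4 kcal/mol; the gap, 1.9 kcal/mol, lies outside the margin.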